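Here is the problem as it is set. We have `[H]/N=C(/C)[CH-:3]/[NH+:4]=[N:7]/[H].[CH4:2]>>[H]/N=C(/C)[CH2:3][NH:4][NH:7][CH3:2]`, the addition of methane to a three-atom unit made of C3, N4 and N7. What follows is electronic energy at B3LYP-D3/TZVP in the gas phase wherever nothing else is named, with each barrier counted from the separate reactants, each as the data set optimised it on its own. The saddle point and the energies, at B3LYP-D3/TZVP, come from the RGD1 data set, which assigned the saddle point to this reaction with a trained classifier and reports no path followed from it at a DFT level; ours, on the data set's geometries, are the bond orders and charges, at B3LYP-D3(BJ)/def2-SVP. How high is the barrier, and where does the transition state stand between the two sides?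

Let us read the structures. In the reactant `[H]/N=C(/C)[CH-:3]/[NH+:4]=[N:7]/[H]` the carbon C3 carries a formal negative charge and its neighbour N4 a formal positive one, and N4 is drawn with a double bond to N7. The partner is methane, `[CH4:2]`. In the product `[H]/N=C(/C)[CH2:3][NH:4][NH:7][CH3:2]` both formal charges are gone. Three bonds must change as drawn: C2-H2 breaks, C3-H2 forms, and C2-N7 forms. The reacting atoms C3, N4, N7, C2 and H2 close a ring of five atoms at the saddle point.

What would one expect without a computer? The forecaster reasoned that methane has no polarisation, no lone pair and no low-lying acceptor, so that it would give the reaction almost no help. It thought that the imine-bearing substituent on C3 spreads the negative charge, and it expected this to stabilise the reactant and push the barrier up. For the geometry, the forecaster argued that the light hydrogen moves easily and should be drawn by C3, so that C3-H2 should be stretched but clearly formed. It expected the bond between the two heavy atoms, C2-N7, to be long and only partly made.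

Now the height of the climb. The calculation gives a barrier of 53.9 kcal/mol in electronic energy at B3LYP-D3/TZVP in the gas phase (above the separate reactants, each as the data set optimised it on its own). On the barrier: the blind forecast of 44.0 kcal/mol for the barrier in electronic energy at B3LYP-D3/TZVP in the gas phase (above the separate reactants, each as the data set optimised it on its own) was 9.9 kcal/mol too low. For the balance of the two sides the calculation gives a -16.3 kcal/mol reaction energy in electronic energy at B3LYP-D3/TZVP in the gas phase (between the molecules of the two sides, each as the data set optimised it on its own). For the way back the calculation gives a reverse barrier of 70.2 kcal/mol in electronic energy at B3LYP-D3/TZVP in the gas phase (above the product as the data set optimised it on its own).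

Next we ask what the five-membered ring looks like. The saddle point shows C3-H2 at 1.27 Å and C2-N7 at 2.34 Å and C2-H2 at 1.58 Å at the transition state. On the bond to hydrogen: the forecast of 1.50 Å for C3-H2 was 0.23 Å too long. On the carbon-nitrogen contact: the forecast of 2.15 Å for C2-N7 was 0.19 Å too short.

Lengths of different kinds of bond are awkward to set side by side, and we turn to bond orders. A word on definitions: charges are IAO charges and bond orders are Wiberg bond orders in the IAO basis, at B3LYP-D3(BJ)/def2-SVP on the data set's geometries. The calculation gives a bond order of 0.59 for C3-H2 at the transition state, a bond order of 0.45 for C2-N7 and a bond order of 0.35 for C2-H2. On how far each forming bond has come: C3-H2 has made 64% of its change in bond order, and C2-N7 has made 44% of its change in bond order. On these two bonds: C3-H2 is further along than C2-N7 at the transition state. For the breaking bond, C2-H2 has made 64% of its change in bond order at the transition state. The backbone of the three-atom unit takes part as well, and the calculation gives a bond order of 1.10 for C3-N4 and a bond order of 1.32 for N4-N7.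

What is left is the position of the saddle point. On the three bonds as a set: on average the three forming and breaking bonds stand at 57% of their change in bond order. The calculation also gives a synchronicity of 0.88 at the transition state. On the position: the transition state is central.

Answer: a barrier of 53.9 kcal/mol in electronic energy at B3LYP-D3/TZVP in the gas phase (above the separate reactants, each as the data set optimised it on its own); a central transition state.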